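Problem. The cyclopropanol amide `NC(=O)CC1CC1O` rearranges in one step to the open-chain alkene `C=CCC(O)C(N)=O`, written with labels as `N[C:2](=O)[CH2:7][CH:9]1C[CH:1]1O>>N[C:2](=O)[CH:1](O)C[CH:9]=[CH2:7]`. How high is the barrier of this step, and what is its reaction energy? On the convention of the answer: energies are given in electronic energy at B3LYP-D3/TZVP in the gas phase, unless something else is named, and a barrier is counted from the reactant as the data set optimised it on its own. The saddle point and the energies, at B3LYP-D3/TZVP, come from the RGD1 data set, which assigned the saddle point to this reaction with a trained classifier and reports no path followed from it at a DFT level; ours, on the data set's geometries, are the bond orders and charges, at B3LYP-D3(BJ)/def2-SVP. The data set lists this step in the opposite direction: the side told here as the reactant is the one that it lists as the product, and the barrier told here is counted from the data set's own energies of the saddle point and of that side.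

Solution. The drawn structures give the bookkeeping. In the reactant the amide carbon C2 is bonded to the methylene carbon C7, and C7 hangs on the ring carbon C9. C9 shares the three-membered ring with an unlabelled methylene carbon and with C1, the carbon that bears the hydroxyl group. In the product C2 stands on C1, next to the hydroxyl group, the three-membered ring is gone, and C7 is the terminal carbon of a vinyl group. Two bonds are therefore given up and one is made: C1-C9 breaks, C2-C7 breaks, and C1-C2 forms. C9-C7, single in the reactant, rises to a double bond in the product. The four labelled atoms C1, C2, C7 and C9 are joined in a closed loop by exactly these four bonds, so the reacting atoms at the saddle point form a ring of four atoms.

What kind of transition state does that imply? The forecaster pictured the amide carbon partly bonded to both its old and its new neighbour while the ring bond is stretched beyond a normal bond. The forecaster reasoned that the hydroxyl group and the amide group should each stabilise whatever character builds up on their carbons, and that this should bring the barrier below that of a plain hydrocarbon. It reasoned further that a migration of carbon of this kind should remain difficult because the migrating carbon would have poor overlap, so a barrier beyond reach at room temperature was expected. For the geometry the forecaster expected the new bond to be long and only partly made, and it expected the ring bond to be stretched somewhat less in length.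

The geometry comes next. The calculation gives, for the saddle point, lengths of 2.03 Å for C1-C9 and 1.62 Å for C2-C7 and 1.89 Å for C1-C2 at the transition state. On the ring bond: the forecast of 2.05 Å for C1-C9 was 0.02 Å too long, which counts as a hit. On the new bond: the forecast of 2.15 Å for C1-C2 was 0.26 Å too long.

How far has each bond changed at this geometry? For what is meant by the terms: the bond orders are of Wiberg's kind, in the IAO basis and the charges are IAO charges, at B3LYP-D3(BJ)/def2-SVP on the data set's geometries. The calculation gives C1-C9 with a bond order of 0.23 at the transition state and C1-C2 with a bond order of 0.60. The old bond of the amide carbon appears as C2-C7 with a bond order of 0.79, and the bond that becomes the alkene as C9-C7 with a bond order of 1.12. In shares of the whole change, C1-C9 has made 76% of its change in bond order, and C1-C2 has made 64% of its change in bond order. For the remaining bond, C2-C7 has made 17% of its change in bond order. Two comparisons can be made: at the transition state, C1-C9 is further along than C2-C7, and at the transition state, C1-C2 is further along than C2-C7. For the three bonds as a group, on average the three forming and breaking bonds stand at 53% of their change in bond order at the transition state, and the saddle point is central.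

The charges tell where the electrons stand in the four-membered arrangement. The calculation gives a charge of 0.36 e on C2 at the transition state and a charge of -0.30 e on C7. The two former ring carbons carry a charge of 0.05 e on C1 and a charge of 0.08 e on C9.

Now the energies. For the height of the saddle point the calculation gives a barrier in electronic energy at B3LYP-D3/TZVP in the gas phase (above the reactant as the data set optimised it on its own) that comes to 77.3 kcal/mol. On the barrier: the blind forecast of 42.0 kcal/mol for the barrier in electronic energy at B3LYP-D3/TZVP in the gas phase (above the reactant as the data set optimised it on its own) was 35.3 kcal/mol too low. Between the two sides the calculation gives a -9.1 kcal/mol reaction energy in electronic energy at B3LYP-D3/TZVP in the gas phase (between the molecules of the two sides, each as the data set optimised it on its own). The way back meets a reverse barrier in electronic energy at B3LYP-D3/TZVP in the gas phase (above the product as the data set optimised it on its own) that comes to 86.4 kcal/mol.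

Answer: a barrier of 77.3 kcal/mol in electronic energy at B3LYP-D3/TZVP in the gas phase (above the reactant as the data set optimised it on its own); a reaction energy of -9.1 kcal/mol in electronic energy at B3LYP-D3/TZVP in the gas phase (between the molecules of the two sides, each as the data set optimised it on its own).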